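"If I change the group at the far end of the aryl ring of this azide, what happens to its barrier for adding across the alkene?" Let us take it slowly, and start with the reaction as drawn: `COc1ccc([N:3]=[N+:1]=[N-:8])cc1.N#C/[CH:2]=[CH:9]\C#N>>COc1ccc([N:3]2[N:1]=[N:8][C@H:9](C#N)[C@@H:2]2C#N)cc1`. N3 bears the aryl ring, N8 is the terminal nitrogen of the azide, and N1 stands between them. C2 and C9 are the two alkene carbons, and each bears one cyano group. Two bonds form, N3-C2 and N8-C9. The ring that closes has five atoms: N3, N1, N8, C9 and C2.

Now find what you are changing. The aryl ring has a group opposite N3: methoxy in `COc1ccc(N=[N+]=[N-])cc1` and trifluoromethyl in `[N-]=[N+]=Nc1ccc(C(F)(F)F)cc1`. The alkene `N#C/C=C\C#N` is the same in both reactions. Call them the 4-methoxyphenyl member and the 4-(trifluoromethyl)phenyl member. The varied group stands on no atom that gains a bond, and on no neighbour of one; it sits further off.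

What might one expect from the structures alone? The forecaster reasoned that the two cyano groups would give the alkene a low-lying empty orbital. It reasoned that the flow of electron density from the filled orbital of the azide into that empty orbital should matter most. It argued that a higher filled orbital on the azide should give a lower barrier. The methoxy group would push density toward N3 and raise that orbital, while the trifluoromethyl group would pull density out of the ring and lower it. The forecaster judged that the distortion of the two fragments would be nearly the same in both members. It expected the 4-methoxyphenyl member to have the lower barrier. It expected the effect to arrive weakened across the ring, and it guessed a definite gap between the two barriers.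

The level is ωB97M-V/def2-TZVP//B3LYP-D3(BJ)/def2-SVP in the gas phase, the energies are given in electronic energy and a barrier is counted from the separated molecules, unless something else is named. On the direction of the effect, the blind forecast that the 4-methoxyphenyl member would have the lower barrier holds: the barrier in electronic energy above the separated molecules at ωB97M-V/def2-TZVP//B3LYP-D3(BJ)/def2-SVP in the gas phase for the 4-(trifluoromethyl)phenyl member, 19.3 kcal/mol, is higher than that for the 4-methoxyphenyl member, 16.4 kcal/mol. The blind forecast of 2.0 kcal/mol for the gap by which the 4-methoxyphenyl member would lie below the other, both barriers taken in electronic energy above the separated molecules at ωB97M-V/def2-TZVP//B3LYP-D3(BJ)/def2-SVP in the gas phase, came out 0.9 kcal/mol too small, which counts as a hit. In the calculation, the barrier in electronic energy above the separated molecules at ωB97M-V/def2-TZVP//B3LYP-D3(BJ)/def2-SVP in the gas phase of the 4-(trifluoromethyl)phenyl member lies 2.9 kcal/mol above that of the 4-methoxyphenyl member.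

Next come the transition states, where the reacting atoms form a ring of five atoms. The change sits on the ring bonded to N3. The next bond to ask about is N3-C2, and then N8-C9. The bond orders are of Wiberg's kind, in the IAO basis and the charges are IAO charges, at B3LYP-D3(BJ)/def2-SVP. Look at the two forming bonds: N8-C9 at the transition state of the 4-methoxyphenyl member, 2.02 Å, is shorter than N3-C2, 2.07 Å. Now the other azide: N3-C2 at the transition state of the 4-(trifluoromethyl)phenyl member, 2.06 Å, and N8-C9, 2.03 Å, are about the same. Side by side, the two members are about the same in the N3-C2 distance, the N8-C9 distance, the charge on N3, the charge on N8, the charge on C2 and the charge on C9, all at the transition state. Along the path, the transition state is central in both members.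

Where does each step end? The products are `COc1ccc(N2N=N[C@H](C#N)[C@@H]2C#N)cc1` and `N#C[C@H]1N=NN(c2ccc(C(F)(F)F)cc2)[C@H]1C#N`. For these two ends of the path, the reaction energy in electronic energy between the separate, relaxed molecules of the two sides at ωB97M-V/def2-TZVP//B3LYP-D3(BJ)/def2-SVP in the gas phase for the 4-methoxyphenyl member, -20.6 kcal/mol, and that for the 4-(trifluoromethyl)phenyl member, -19.7 kcal/mol, are about the same. Finally, with the method that gave the geometries, the barrier in electronic energy above the separated molecules at B3LYP-D3(BJ)/def2-SVP in the gas phase for the 4-(trifluoromethyl)phenyl member, 14.7 kcal/mol, is higher than that for the 4-methoxyphenyl member, 12.1 kcal/mol.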